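What could the forecaster see? The structures, the bonds that change, the level and the medium. What could it not see? Any number from the calculation. I begin where it began, with the step as drawn: `CCC[C:3]#[N+:5][S-:9].C[C:8](C=O)=[CH2:1]>>CCC[C:3]1=[N:5][S:9][C@@:8](C)(C=O)[CH2:1]1`.

The step drawn here, read from left to right, is a 1,3-dipolar cycloaddition of a nitrile sulfide to an alkene.

Partner A is `CCC[C:3]#[N+:5][S-:9]`, which bears C3, N5 and S9, and partner B is `[CH2:1]=[C:8](C)C=O`, which bears C1 and C8.

I read the atoms off before anything else. N5 sits between C3 and S9. C3 also carries the propyl chain. C1 is the methylene end of partner B. C8 carries the methyl group and the aldehyde group. Two bonds form: C3-C1 and S9-C8. C1-C8 drops to a single bond. C3-N5 is drawn triple on the left and double on the right. The product as drawn holds a five-membered ring. That much is certain from the drawing alone.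

Now the forecaster's line of thought. The forecaster judged the alkene electron-poor through conjugation with the aldehyde group. It reasoned that C1 was the electrophilic site. The forecaster thought the dipole electron-rich and quite reactive. It mistook C3 for the nucleophilic end toward a carbon acceptor, though in a nitrile sulfide the nucleophilic end is the sulfur. The forecaster expected C3-C1 to be the more developed bond. It expected S9-C8 to be the longer one because sulfur is a large atom. The forecaster guessed a length for each bond on those grounds. It reasoned that a high-energy dipole should add fast to an activated alkene. The forecaster guessed a figure for the barrier from that reactivity. It inferred an early transition state from long bonds.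

Now I turn to the calculation, and I take one item at a time. Geometry comes first. I start with the new bond at C1. The optimised structure has a C3-C1 distance of 2.21 Å at the transition state.

The forecast of 2.25 Å for C3-C1 is 0.04 Å longer than the calculated value and counts as a hit.

Next I take the new bond at sulfur. The same structure has an S9-C8 distance of 2.91 Å.

The forecast of 2.65 Å for S9-C8 is 0.26 Å shorter than the calculated value.

I want a yardstick for those two distances. The finished ring has a C3-C1 distance of 1.52 Å at the product end of the path and an S9-C8 distance of 1.88 Å.

Good. Now the height of the climb. The level is ωB97M-V/def2-TZVP//B3LYP-D3(BJ)/def2-SVP in the gas phase and the energies are given in electronic energy, unless something else is named; a barrier is counted from the separated molecules. One figure comes from the geometry level, and I note it: a 2.3 kcal/mol barrier in electronic energy above the separated molecules at B3LYP-D3(BJ)/def2-SVP in the gas phase. The figure I commit to is an 8.0 kcal/mol barrier in electronic energy above the separated molecules at ωB97M-V/def2-TZVP//B3LYP-D3(BJ)/def2-SVP in the gas phase.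

The blind forecast of 9.0 kcal/mol for the barrier in electronic energy above the separated molecules at ωB97M-V/def2-TZVP//B3LYP-D3(BJ)/def2-SVP in the gas phase lies 1.0 kcal/mol over the calculated value and counts as a hit.

What does that climb consist of? I split it by partner. The electronic distortion energy of partner B at B3LYP-D3(BJ)/def2-SVP in the gas phase, 7.1 kcal/mol, is smaller than that of partner A, 11.3 kcal/mol. Then I ask what the contact between them brings. The calculation has an electronic interaction energy of -16.2 kcal/mol between the two distorted partners at the transition state at B3LYP-D3(BJ)/def2-SVP in the gas phase. I also want the far end of the step. Across the whole step there is a reaction energy in electronic energy between the separate, relaxed molecules of the two sides at ωB97M-V/def2-TZVP//B3LYP-D3(BJ)/def2-SVP in the gas phase that comes to -47.9 kcal/mol.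

Orbitals next, one partner at a time. Partner A has the HOMO of partner A at -5.7 eV at B3LYP-D3(BJ)/def2-SVP and the LUMO of partner A at -0.2 eV at B3LYP-D3(BJ)/def2-SVP. Partner B has the HOMO of partner B at -7.1 eV at B3LYP-D3(BJ)/def2-SVP and the LUMO of partner B at -1.9 eV at B3LYP-D3(BJ)/def2-SVP. Which pairing stands closest? The gap from the HOMO of partner B to the LUMO of partner A at B3LYP-D3(BJ)/def2-SVP, 6.9 eV, is larger than the gap from the HOMO of partner A to the LUMO of partner B at B3LYP-D3(BJ)/def2-SVP, 3.8 eV.

Does charge move between the partners? I need definitions before I answer. Charges are IAO charges and bond orders are Wiberg bond orders in the IAO basis, at B3LYP-D3(BJ)/def2-SVP. Here is the flow: partner A has given up 0.09 e of charge at the transition state, and partner B has taken up 0.09 e of charge at the transition state. I follow one atom of the dipole as a check. The path pairs S9 with a charge of -0.14 e at the reactant end of the path with S9 with a charge of 0.01 e at the transition state.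

One question remains: how far have the bonds come? I begin with the two new ones. The structure carries a bond order of 0.28 for C3-C1 and a bond order of 0.16 for S9-C8. Then I look at the two old ones. They stand at a bond order of 2.20 for C3-N5 and a bond order of 1.59 for C1-C8. Now I convert to progress. C3-C1 stands at 28% of its change in bond order, and S9-C8 stands at 17% of its change in bond order. On average the two forming bonds stand at 23% of their change in bond order. The pair of new bonds comes with a synchronicity of 0.75 at the transition state. The path has a single stage.

The blind forecast that the transition state would be early holds: the transition state is early.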